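The bonds to be made and broken are read off the drawn reaction, `Clc1ccc(/[CH:1]=[S+:6]/[O-:9])cc1.c1csc([C:3]#[CH:2])c1>>Clc1ccc([C@@H:1]2[S:6][O:9][C:3](c3cccs3)=[CH:2]2)cc1`: C1-C2 and O9-C3 are made, and none is broken outright.

As drawn, from left to right, this step is a 1,3-dipolar cycloaddition of a sulfine (a thiocarbonyl oxide) to an alkyne.

What is the first molecule? The sulfine has C1 as its carbon end. C1 bears one hydrogen and a para-chlorophenyl ring, and a double bond joins it to S6. S6 carries a formal positive charge and is singly bonded to O9, which carries a formal negative charge. The three atoms C1, S6 and O9 make up the chain that reacts.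

What is the second molecule? It is a terminal alkyne. C2 is its end carbon and bears one hydrogen. A triple bond joins C2 to C3, and C3 bears a thiophene ring, attached through the ring carbon next to the ring sulfur.

Which end meets which? As drawn, C1 of the sulfine bonds to C2, the alkyne carbon with the hydrogen. O9 bonds to C3, the alkyne carbon with the thiophene ring. At the saddle point the reacting atoms form a ring of five atoms.

What is new in the product? C1-C2 and O9-C3 close a ring of five atoms, which runs from C1 through S6, O9, C3 and C2 back to C1. C1-S6 drops to a single bond, and C2-C3 is now a double bond inside the ring. The formal charges on S6 and O9 are gone. C1, with its hydrogen and its para-chlorophenyl ring, is now a stereocentre.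

Both barriers are electronic energies in the gas phase, counted from the separated molecules, on geometries from B3LYP-D3(BJ)/def2-SVP. At B3LYP-D3(BJ)/def2-SVP this step's barrier is 8.0 kcal/mol, at B3LYP-D3(BJ)/def2-TZVP 14.7 kcal/mol: a move by +6.7 kcal/mol. In its class, 511 steps computed alike, the same change comes to +8.2 kcal/mol in the median and to between +6.9 kcal/mol and +9.8 kcal/mol in eight of ten: this step lies under the lower end of that span. In eight of ten or more of these steps the class's median, added to the barrier at B3LYP-D3(BJ)/def2-SVP, gave the barrier at B3LYP-D3(BJ)/def2-TZVP to within 1.6 kcal/mol: on a next step of the class computed alike allow for that much. On this step itself 8.0 kcal/mol with the median added gives 16.2 kcal/mol, 1.5 kcal/mol from the 14.7 kcal/mol at B3LYP-D3(BJ)/def2-TZVP: within that allowance.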